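Bonds to make in `CO[c:7]1[cH:9][cH:8]o[cH:2]1.Brc1ccc(C[CH:1]=[O:5])cc1>>CO[C:7]1=[CH:9][C@@H:8]2O[C@H:2]1[O:5][C@H:1]2Cc1ccc(Br)cc1`: C8-C1 and C2-O5. Nothing is drawn as cut outright. C1-O5 drops to a single bond, C8-C9 drops to a single bond, C7-C2 drops to a single bond, and C9-C7 rises to a double bond. Reading the partners: C2 and C8 are the two carbons bonded to the oxygen in the five-membered ring of `CO[c:7]1[cH:9][cH:8]o[cH:2]1`, C7 carries the methoxy group, and C1 and O5 are the carbon and oxygen of the aldehyde group in `O=CCc1ccc(Br)cc1`. In `CO[C:7]1=[CH:9][C@@H:8]2O[C@H:2]1[O:5][C@H:1]2Cc1ccc(Br)cc1` the double bond lies between C7 and C9, and the old ring oxygen bridges C2 and C8.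

As drawn, from left to right, this step is a hetero-Diels-Alder reaction of a diene with a heterodienophile.

The saddle point and the minima on both sides were optimised at B3LYP-D3(BJ)/def2-SVP, and every other level here is a single point on those geometries. At the saddle point the reacting atoms form a ring of six atoms, and the transition state is exo. Open questions for these structures: how high is the barrier at each level, what does each level give for the reaction energy, and how far does each barrier sit from the one at the level of the geometry?

Convention first: energies are given in electronic energy at B3LYP-D3(BJ)/def2-SVP in the gas phase and a barrier is counted from the separated molecules, unless something else is named.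

On the optimised structures themselves, the calculation has a barrier that comes to 21.0 kcal/mol above the separated molecules, in electronic energy at B3LYP-D3(BJ)/def2-SVP in the gas phase. The first single point gives a barrier that comes to 27.8 kcal/mol above the separated molecules, in electronic energy at B3LYP/6-31G(d)//B3LYP-D3(BJ)/def2-SVP in the gas phase. Changing the basis set brings a barrier that comes to 29.4 kcal/mol above the separated molecules, in electronic energy at B3LYP/def2-SVP//B3LYP-D3(BJ)/def2-SVP in the gas phase. Moving on to the other functional, the same structures show a barrier that comes to 22.8 kcal/mol above the separated molecules, in electronic energy at ωB97X-D/def2-SVP//B3LYP-D3(BJ)/def2-SVP in the gas phase. Its companion with the remaining basis set yields a barrier that comes to 26.2 kcal/mol above the separated molecules, in electronic energy at ωB97X-D/def2-TZVP//B3LYP-D3(BJ)/def2-SVP in the gas phase.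

Now the reaction energies, in the same order. The optimised minima give a reaction energy that comes to -1.3 kcal/mol between the separate, relaxed molecules of the two sides, in electronic energy at B3LYP-D3(BJ)/def2-SVP in the gas phase. Next on the list is a reaction energy that comes to 2.6 kcal/mol between the separate, relaxed molecules of the two sides, in electronic energy at B3LYP/6-31G(d)//B3LYP-D3(BJ)/def2-SVP in the gas phase. Then comes a reaction energy that comes to 5.4 kcal/mol between the separate, relaxed molecules of the two sides, in electronic energy at B3LYP/def2-SVP//B3LYP-D3(BJ)/def2-SVP in the gas phase. The calculation continues with a reaction energy that comes to -6.0 kcal/mol between the separate, relaxed molecules of the two sides, in electronic energy at ωB97X-D/def2-SVP//B3LYP-D3(BJ)/def2-SVP in the gas phase. The list closes on a reaction energy that comes to -2.9 kcal/mol between the separate, relaxed molecules of the two sides, in electronic energy at ωB97X-D/def2-TZVP//B3LYP-D3(BJ)/def2-SVP in the gas phase.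

Back to the saddle point, for the shifts, level by level. For the first single point, from B3LYP-D3(BJ)/def2-SVP to B3LYP/6-31G(d)//B3LYP-D3(BJ)/def2-SVP the barrier, counted from the separated molecules, rises by 6.8 kcal/mol; both barriers are in electronic energy in the gas phase. For the second, from B3LYP-D3(BJ)/def2-SVP to B3LYP/def2-SVP//B3LYP-D3(BJ)/def2-SVP the barrier, counted from the separated molecules, rises by 8.4 kcal/mol; both barriers are in electronic energy in the gas phase. For the third, from B3LYP-D3(BJ)/def2-SVP to ωB97X-D/def2-SVP//B3LYP-D3(BJ)/def2-SVP the barrier, counted from the separated molecules, rises by 1.8 kcal/mol; both barriers are in electronic energy in the gas phase. And for the fourth, from B3LYP-D3(BJ)/def2-SVP to ωB97X-D/def2-TZVP//B3LYP-D3(BJ)/def2-SVP the barrier, counted from the separated molecules, rises by 5.2 kcal/mol; both barriers are in electronic energy in the gas phase.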